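Both reactions join one dipole to a terminal alkyne, and they part only in one group of the alkyne's side chain. The methoxymethyl member is drawn as `COC(=O)[N-:3][N+:4](C)=[CH2:8].COCC[C:1]#[CH:5]>>COCC[C:1]1=[CH:5][CH2:8][N:4](C)[N:3]1C(=O)OC`. In the dipole `[CH2:8]=[N+:4](C)[N-:3]C(=O)OC`, the anionic nitrogen N3 bears the methoxycarbonyl group, the cationic nitrogen N4 bears a methyl group, and C8 is the methylene end. In the alkyne `[CH:5]#[C:1]CCOC`, C5 is the terminal carbon and C1 carries a methylene group, which in turn carries the methoxymethyl group. The alkyne of the other member, `[CH:5]#[C:1]CC(F)(F)F`, has the trifluoromethyl group on that same methylene group. The changed group stands on no reacting atom: one methylene group lies between it and C1. C8-C5 and N3-C1 form, C1-C5 drops from a triple to a double bond, and C8-N4 drops to a single bond. The product `COCCC1=CCN(C)N1C(=O)OC` has a five-membered ring.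

The forecaster reasoned that the dipole's filled orbital would be the main partner for the alkyne's empty orbital. It reasoned that a group making C1 more electrophilic should lower the barrier. In the forecaster's view the trifluoromethyl group would pull electron density out of the triple bond from one saturated carbon away. The forecaster expected the methoxy oxygen to act weakly on the triple bond, close to a plain alkyl chain. The forecaster expected the trifluoromethyl member to have the lower electronic barrier, and it reasoned that the saturated carbon between acceptor and alkyne would keep the gap limited.

The level is ωB97M-V/def2-TZVP//B3LYP-D3(BJ)/def2-SVP in the gas phase, the energies are given in electronic energy and a barrier is counted from the separated molecules, unless something else is named. On the order of the two barriers, the blind forecast that the trifluoromethyl member would have the lower barrier holds: the barrier in electronic energy above the separated molecules at ωB97M-V/def2-TZVP//B3LYP-D3(BJ)/def2-SVP in the gas phase for the methoxymethyl member, 7.9 kcal/mol, is higher than that for the trifluoromethyl member, 6.5 kcal/mol. The blind forecast of 1.5 kcal/mol for the gap by which the trifluoromethyl member would lie below the other, both barriers taken in electronic energy above the separated molecules at ωB97M-V/def2-TZVP//B3LYP-D3(BJ)/def2-SVP in the gas phase, came out 0.1 kcal/mol too large, which counts as a hit. Stated from one member to the other, the barrier in electronic energy above the separated molecules at ωB97M-V/def2-TZVP//B3LYP-D3(BJ)/def2-SVP in the gas phase of the methoxymethyl member lies 1.4 kcal/mol above that of the trifluoromethyl member.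

The transition states come next. N3-C1 ends on the carbon that carries the chain, and C8-C5 ends on the terminal carbon. The bond orders are of Wiberg's kind, in the IAO basis and the charges are IAO charges, at B3LYP-D3(BJ)/def2-SVP. The transition state is early in both members, and the two members are about the same in the share of its change in bond order that C8-C5 has made, the share of its change in bond order that N3-C1 has made, the charge on C8 and the charge on N3, all at the transition state. Turning to the alkyne carbons, the calculation has a charge of 0.04 e on C1 at the transition state of the methoxymethyl member, against a charge of 0.02 e on C1 at the transition state of the trifluoromethyl member. At the terminal carbon, the charge on C5 at the transition state of the methoxymethyl member, -0.29 e, is more negative than that at the transition state of the trifluoromethyl member, -0.26 e.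

The step ends at the ring products, and the reaction energy in electronic energy between the separate, relaxed molecules of the two sides at ωB97M-V/def2-TZVP//B3LYP-D3(BJ)/def2-SVP in the gas phase for the trifluoromethyl member, -69.0 kcal/mol, is lower than that for the methoxymethyl member, -66.8 kcal/mol. For the level of the optimised geometries, the barrier in electronic energy above the separated molecules at B3LYP-D3(BJ)/def2-SVP in the gas phase for the methoxymethyl member, 2.1 kcal/mol, is higher than that for the trifluoromethyl member, -0.1 kcal/mol.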